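The bonds that have to be made and broken are read from the labelled reaction `O=[C:7]=[C:5](Cl)Cl.CCC[C:4]#[C:9]CC>>CCC[C:4]1=[C:9](CC)[C:7](=O)[C:5]1(Cl)Cl`. As drawn, from left to right, this step is a [2+2] cycloaddition of a ketene with an alkyne to a cyclobutenone. The ketene `O=[C:7]=[C:5](Cl)Cl` is a chain of three heavy atoms, oxygen, C7 and C5, with a carbon-oxygen double bond at C7 and the double bond C5-C7 on its other side; C5 carries two chlorine atoms. The alkyne `CCC[C:4]#[C:9]CC` has its triple bond between C4 and C9, in the interior of a seven-carbon chain: C4 carries a propyl group and C9 an ethyl group. Two bonds form, C5-C4 and C7-C9, each joining a carbon of the ketene to a carbon of the alkyne. No bond breaks outright: C5-C7 drops to a single bond, and the C9-C4 triple bond drops to a double bond. New in the product `CCC[C:4]1=[C:9](CC)[C:7](=O)[C:5]1(Cl)Cl` is a four-membered ring of C4, C9, C7 and C5, in which C7 is the ketone carbon and C5 a saturated carbon bearing both chlorine atoms. On geometries from B3LYP-D3(BJ)/def2-SVP throughout: electronic energies in the gas phase, with barriers from the separated molecules. The barrier of this step: 3.0 kcal/mol at B3LYP-D3(BJ)/def2-SVP; 6.1 kcal/mol at B3LYP-D3(BJ)/def2-TZVP; the move, +3.1 kcal/mol. The 102 steps of its class computed alike show +3.0 kcal/mol in the median for that change, eight of ten between +2.2 kcal/mol and +4.3 kcal/mol: this step lies inside that span. The barrier at B3LYP-D3(BJ)/def2-TZVP of a next step computed alike is estimated by its barrier at B3LYP-D3(BJ)/def2-SVP with the class's median added, give or take 1.3 kcal/mol: no fewer than eight of ten counted steps lay within the allowance. Before anything is added, this step's two barriers stand 3.1 kcal/mol apart; with the median added the sum reads 6.0 kcal/mol and misses by 0.1 kcal/mol: within the allowance. This step does not belong to the 102 steps counted.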